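`[Rh+2:5]<-1<-2<-3<-4(<-[cH-]5[cH]1[cH]4[cH]3[cH]25)([O:3]C(=[O:1])C)<-[n:4]1c2c(cccc2)c(cc1-c1[cH:6]cccc1C)-c1ccccc1`

The organic partner is a quinoline, held on Rh5 through its ring nitrogen N4, and your question was what this step does to it. Here is the step: `[Rh+2:5]<-1<-2<-3<-4(<-[cH-]5[cH]1[cH]4[cH]3[cH]25)([O:3]C(=[O:1])C)<-[n:4]1c2c(cccc2)c(cc1-c1[cH:6]cccc1C)-c1ccccc1>>[Rh+2:5]<-1<-2<-3<-45(<-[cH]6[cH]1[cH]2[cH]3[cH-]64)(<-[n:4]1c(cc(-c2ccccc2)c2c1cccc2)-c1[c:6]5cccc1C)<-[O:3]=C([OH:1])C`. The quinoline carries a phenyl ring on one side and, on the carbon beside N4, an aryl ring with a methyl group. C6 belongs to that aryl ring: it stands next to the carbon joined to the quinoline, on the side away from the methyl group, and it bears H6. Behind energies and coordinates stands OrbMol v2, a neural network potential. What sits on the metal besides the quinoline? The ligands of Rh5 at the start include cyclopentadienyl and acetate. Which atoms move? In the drawing Rh5-C6 and H6-O1 form while C6-H6 breaks. O1 is the acetate oxygen that stays off the metal, and O3 is the one on it. What happens here is a metalation of an aromatic carbon by rhodium, with the proton passed to a bound carboxylate. At the end Rh5, N4 and C6 share a five-membered ring, and the acetic acid formed stays on the metal through O3.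

Now for what the drawing leaves open. Where does C6 stand before the step begins? It is not drawn, but at the start C6 is in contact with Rh5. What is the overall charge, and does anything balance it? The complex carries one positive charge, and the counterion was left out.

Next comes the shape. How far has the metal come towards C6 in the transition state? Rh5-C6 measures 2.19 Å in the transition state, against 2.50 Å at the start and 2.01 Å at the end. Where is the proton meanwhile? C6-H6 runs from 1.09 Å at the start to 1.30 Å at the saddle point, and H6-O1 is 1.36 Å at the saddle and 0.98 Å at the end. What path does it take between its two partners? The angle C6-H6-O1 measures 169° at the saddle point. Does the nitrogen keep its place on the metal? Rh5-N4 is 2.09 Å at the start, 2.09 Å in the transition state and 2.08 Å at the end, and the angle N4-Rh5-C6 is 77° at the saddle point and 78° at the end. How does O3 fare? Rh5-O3 goes from 2.02 Å through 2.06 Å in the transition structure to 2.14 Å, and the angle O3-Rh5-C6 measures 100° in the transition structure.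

OrbMol v2 was fitted to ωB97M-V/def2-TZVPD, and a small network trained at this level on like steps corrected its electronic energies. With that settled, we can turn to the energies. Barriers start from the first minimum, as gas-phase electronic energy. The forward direction takes a climb of 6.8 kcal/mol to the saddle point. The barrier is that of a single starting conformer. Which form of the acetate does that count begin from? The barrier counts from the form with one free carboxylate arm, not from the chelate. The second minimum sits 11.5 kcal/mol below the first. The profile also holds a barrier that comes to 18.3 kcal/mol for the way back. One last question: what do these numbers leave out? Zero-point energy is left out of the electronic energies, and a hydrogen moves in this step.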